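Notes to self on one pair, one change. In `C=[CH:8][CH:2](N)[N:6]=[O:5]` the carbon C2 carries an amino group and the nitroso nitrogen N6, and it also carries the vinyl group through C8. In `C=[CH:8]/[N+:6]([O-:5])=[CH:2]/N` the vinyl group sits on N6. C8-N6 forms and C2-C8 breaks. N6-O5 drops to a single bond and C2-N6 rises to a double bond. The amino group stays on C2 and O5 stays on N6, now drawn with a negative charge beside the positive charge on N6. The second member, `C=[C:8](C)[CH:2](N)[N:6]=[O:5]`, has a methyl group on C8 in the place of the hydrogen there, and it goes to `C=C(C)/[N+]([O-])=C/N` by the same bond changes. The varied group sits on an atom that makes one new bond and gives up an old one.

The forecaster pictured C8 bridging C2 and N6 at the transition state. It reasoned that whatever sits on C8 would decide much of the barrier. The forecaster reasoned that a methyl there would make the migrating alkene richer in electrons and that this would ease the shift toward the electrophilic nitroso nitrogen. It also thought that the methyl would weaken C2-C8 in the reactant. The forecaster concluded that the methyl member would have the lower barrier. It guessed a figure for the gap as well.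

Barriers are counted from the minimum at the reactant end of the path; unless something else is named they are given in electronic energy, in the gas phase, at ωB97M-V/def2-TZVP//B3LYP-D3(BJ)/def2-SVP. The blind forecast that the methyl member would have the lower barrier holds: the barrier in electronic energy above the minimum at the reactant end of the path at ωB97M-V/def2-TZVP//B3LYP-D3(BJ)/def2-SVP in the gas phase for the hydrogen member, 35.9 kcal/mol, is higher than that for the methyl member, 33.4 kcal/mol. On the size of the gap, the blind forecast of 1.5 kcal/mol for the gap by which the methyl member would lie below the other, both barriers taken in electronic energy above the minimum at the reactant end of the path at ωB97M-V/def2-TZVP//B3LYP-D3(BJ)/def2-SVP in the gas phase, came out 1.0 kcal/mol too small, which counts as a hit. In the calculation, the barrier in electronic energy above the minimum at the reactant end of the path at ωB97M-V/def2-TZVP//B3LYP-D3(BJ)/def2-SVP in the gas phase of the methyl member lies 2.5 kcal/mol below that of the hydrogen member.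

Next, the two transition states. By bond order is meant the Wiberg bond order in the IAO basis, by charge the IAO charge, at B3LYP-D3(BJ)/def2-SVP. With the methyl on C8, the bonds to ask about are C8-N6 and C2-C8, the two that meet at that atom, and then the charges on N6 and C2. The two members are about the same in the mean share of their change in bond order that the two forming and breaking bonds have made, the charge on N6 and the charge on C2, all at the transition state. Their position on the path comes next: the transition state is central in both members.

That leaves C8 itself, the atom that carries the change. Here the charge on C8 at the transition state of the hydrogen member, -0.07 e, is more negative than that at the transition state of the methyl member, 0.06 e. How evenly the bonds change is the next question. The synchronicity at the transition state of the hydrogen member, 0.98, is larger than that at the transition state of the methyl member, 0.91.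

At the far end of the path stand the two products, each with C2-N6 drawn as a double bond. The reaction energy in electronic energy between the minima at the two ends of the path at ωB97M-V/def2-TZVP//B3LYP-D3(BJ)/def2-SVP in the gas phase for the methyl member, -10.1 kcal/mol, is lower than that for the hydrogen member, -8.4 kcal/mol.

Last, one further pair of barriers. The hydrogen member comes to a barrier for the hydrogen member of 32.5 kcal/mol in electronic energy above the minimum at the reactant end of the path at B3LYP-D3(BJ)/def2-SVP in the gas phase. The methyl member comes to a barrier for the methyl member of 30.8 kcal/mol in electronic energy above the minimum at the reactant end of the path at B3LYP-D3(BJ)/def2-SVP in the gas phase.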